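Start with the groups on the atoms that are going to react. In `C/[N+:5]([CH2-:6])=[CH:1]/C` the positively charged nitrogen N5 carries a methyl group and is double-bonded to C1, a carbon with one hydrogen and one methyl group. N5 is also joined to C6, a methylene end that carries the negative charge and no other group. The partner, `C[C:8]#[C:7]C(F)(F)F`, is a small molecule built around the triple bond C7-C8: C8 carries a methyl group, and C7 carries a trifluoromethyl group. The two molecules join at both ends of this three-atom stretch: C1 bonds to C7 in the new bond C1-C7, and C6 bonds to C8 in the new bond C6-C8. In the same step, C1-N5 drops to a single bond and C7-C8 goes from a triple to a double bond. What comes out is `C[N:5]1[CH2:6][C:8](C)=[C:7](C(F)(F)F)[C@@H:1]1C`, a neutral molecule with a new five-membered ring of N5, C6, C8, C7 and C1. In it, C1 is a stereocentre bearing one hydrogen, and C6 is a ring methylene.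

This reaction's class has a card (the numbers of one class's reactions, counted together), which rests on 33 reactions of our own computing; each is, as drawn, a 1,3-dipolar cycloaddition of an azomethine ylide to an alkyne; all of them pair an azomethine ylide with ethyne or a disubstituted alkyne; for each the path counted is the one that takes the dipole in the form with the group on its substituted carbon end trans to its N-methyl group. At ωB97M-V/def2-TZVP//B3LYP-D3(BJ)/def2-SVP in the gas phase, all energies are electronic; a barrier counts from the separated molecules. 1.2 kcal/mol is the card's median barrier, and -4.0 kcal/mol to 3.3 kcal/mol holds eight of ten of its barriers. The card checks itself: one member is left out and estimated by the median of the rest, and so each in turn; the mean miss is 2.0 kcal/mol, and for 58% of the members the estimate comes within two kcal/mol. The card's estimate for this reaction, made without it, comes to 1.2 kcal/mol. -3.4 kcal/mol is the barrier from this reaction's own calculation. The minus sign means that the saddle point lies below the separated molecules, which first bind to a complex. This reaction's barrier falls inside the span of eight of ten of the card's barriers. The estimate is 4.6 kcal/mol too high; this miss is larger than the card's mean error, 2.0 kcal/mol. Of the two forming bonds the card counts, in each reaction, the shorter and the longer; at the saddle point, for the shorter forming bond (C1-C7 here) the card's middle eight tenths run from 2.28 Å to 2.46 Å, the card's estimate is 2.37 Å, the calculated length 2.54 Å; for the longer forming bond (C6-C8 here) the card's middle eight tenths run from 2.49 Å to 2.73 Å, the card's estimate is 2.56 Å, the calculated length 2.58 Å.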